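`C[N:7]=[N+:5]=[N-:2].C[C:9](C)=[CH2:3]>>C[N:7]1[N:5]=[N:2][CH2:3][C:9]1(C)C`

`Clc1ccccc1[N:7]=[N+:5]=[N-:2].C[C:9](C)=[CH2:3]>>C[C:9]1(C)[N:7](c2ccccc2Cl)[N:5]=[N:2][CH2:3]1`

As drawn, from left to right, either reaction is a 1,3-dipolar cycloaddition of an azide to an alkene.

The single change between the two structures is the group on N7: a methyl group in the methyl member, a 2-chlorophenyl group in the 2-chlorophenyl member. Each azide is a chain of three nitrogen atoms, N7, N5 and N2, drawn with a formal positive charge on N5 and a formal negative charge on N2; N7 is the end that carries the group. The alkene is the same in both members: isobutene, whose double bond joins C9, which bears two methyl groups, to the methylene end C3. In both members two bonds form, N7-C9 and N2-C3, and no bond breaks. C9-C3 drops to a single bond, and N7-N5 drops to a single bond. The changed group stands on N7, a reacting atom and one end of the new bond N7-C9. In the 2-chlorophenyl member, N7 is bonded to a carbon of the benzene ring, and the chlorine stands on the neighbouring ring carbon. Each product is a ring of five atoms, N7, N5, N2, C3 and C9, with no formal charges and a double bond between N5 and N2; N7 keeps its group, and C9 keeps its two methyl groups.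

Each structure is the one optimised in the gas phase, and the solvent model is laid on it by a single point; the kind of energy and the level stay the same throughout: electronic energy, at B3LYP-D3(BJ)/def2-SVP; two barriers that lie 1.0 kcal/mol or less apart count as too close to call; the zero of both barriers is the separated molecules. For the methyl member the barrier in the gas phase is 14.8 kcal/mol, for the 2-chlorophenyl member it is 11.6 kcal/mol: the 2-chlorophenyl member has the lower one, by 3.2 kcal/mol. In a conductor-like polarizable continuum model of toluene one finds a barrier of 15.6 kcal/mol for the methyl member and of 11.8 kcal/mol for the 2-chlorophenyl member; between the two lies a gap of 3.8 kcal/mol, the 2-chlorophenyl member being the lower. The change from the gas phase to the conductor-like model of toluene moves the methyl member's barrier by +0.8 kcal/mol and the 2-chlorophenyl member's by +0.2 kcal/mol; the gap, the 2-chlorophenyl member's barrier less the methyl member's, goes from -3.2 kcal/mol to -3.8 kcal/mol: a move of 0.6 kcal/mol. Taking the counted pairs of the class together, 490 pairs of 505 reactions, the same change of medium moves a barrier by 0.8 kcal/mol in the median and a pair's gap by 0.3 kcal/mol, sizes without sign; eight of ten gaps move by 0.6 kcal/mol or less; among the 278 pairs with a called gap in the gas phase the order is the same in the conductor-like model of toluene for 253, the other way round for none and too close to call for 25; this pair is among those counted. As for a further pair of this class, the gap in the conductor-like model of toluene is estimated as the gap in the gas phase, plus or minus 0.6 kcal/mol in eight cases of ten; a single barrier is another matter: its median move, 0.8 kcal/mol, is at least twice the gap's, 0.3 kcal/mol; the 0.6 kcal/mol comes from the spread of the gaps' moves and holds nothing of the error of the continuum model. This pair's gap moves by 0.6 kcal/mol, within the 0.6 kcal/mol that eight of ten keep; and the order stands: the lower barrier is the 2-chlorophenyl member's in the gas phase and in the conductor-like model of toluene.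

How often such an estimate holds was counted on some computed cases of the class; for further cases it may hold less often.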